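A first look at the structures takes in the whole change: `[H]/[N:9]=[C:2](/[O:3]C)[CH:7]=[CH2:4]>>C[O:3][CH2:4][CH:7]=[C:2]=[NH:9]`. The forecaster thought of a migration of the methoxy group across a chain of three carbons. On the left of the arrow O3 is bonded to C2 and to a methyl carbon, C2 carries a double bond to N9, and C7 and C4 form the vinyl end of the chain. On the right O3 sits on C4, and C2 is the central carbon of a cumulated chain that runs from C7 to N9. The atoms C2 and C4 stand at the two ends of the carbon chain and C7 stands between them, so O3 has to cross from one end to the other. The drawing shows that C4-O3 forms, O3-C2 breaks, C4-C7 drops to a single bond and C7-C2 rises to a double bond. The bond between C2 and N9 is drawn double on both sides, so the drawing shows no change there. The methyl carbon stays on O3 and the hydrogen stays on N9. Three questions follow from these structures: how high the barrier is, how long the two carbon-oxygen bonds are at the top, and where the top lies along the path.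

A single concerted shift of this kind would have to pass through a ring of four atoms, with O3 bridging C2 and C4. The forecaster reasoned that a four-centre migration would enjoy no orbital relief. It reasoned that the donation of the oxygen lone pair into the imine would be lost on the way to the top. Nitrogen might take up some electron density as O3-C2 stretched, and that might moderate the barrier somewhat. Both partial bonds should be long at the top of the path. From these points the forecaster inferred a figure for the barrier. The forecaster reasoned that the migrating group would be the same on both sides, and that the energies of the two ends would be nearly balanced. The transition state should then be roughly symmetric. The forecaster pictured O3-C2 stretched past its normal length, and it pictured C4-O3 only slightly longer than that. It concluded that the transition state would lie centrally along the path, and that it would be clearly neither early nor late.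

The next question is how high the path climbs. Unless something else is named, an energy here is an electronic energy at ωB97M-V/def2-TZVP on geometries from B3LYP-D3(BJ)/def2-SVP in the gas phase, and a barrier is counted from the minimum at the reactant end of the path. The overall change carries a reaction energy in electronic energy between the minima at the two ends of the path at ωB97M-V/def2-TZVP//B3LYP-D3(BJ)/def2-SVP in the gas phase that comes to 24.1 kcal/mol. At this level the change is more uphill than the forecaster's guess of two nearly balanced ends. The climb itself comes out as a 73.9 kcal/mol barrier in electronic energy above the minimum at the reactant end of the path at ωB97M-V/def2-TZVP//B3LYP-D3(BJ)/def2-SVP in the gas phase. The blind forecast of 49.0 kcal/mol for the barrier in electronic energy above the minimum at the reactant end of the path at ωB97M-V/def2-TZVP//B3LYP-D3(BJ)/def2-SVP in the gas phase came out 24.9 kcal/mol too low.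

Geometry comes next, with the two carbon-oxygen bonds that change. The old bond shows an O3-C2 distance of 1.35 Å at the reactant end of the path and an O3-C2 distance of 1.58 Å at the transition state. The forecast of 1.95 Å for O3-C2 came out 0.37 Å too long. The new bond shows a C4-O3 distance of 1.41 Å at the product end of the path and a C4-O3 distance of 1.74 Å at the transition state. The forecast of 2.05 Å for C4-O3 came out 0.31 Å too long. Side by side, O3-C2 at the transition state, 1.58 Å, is shorter than C4-O3, 1.74 Å.

Bond orders and charges describe the same structure in electronic terms. Bond orders are Wiberg bond orders in the IAO basis and charges are IAO charges, at B3LYP-D3(BJ)/def2-SVP. The oxygen bridge has a C4-O3 bond order of 0.60 at the transition state and an O3-C2 bond order of 0.69. The remaining bonds of the framework have a C4-C7 bond order of 1.25, a C7-C2 bond order of 1.33 and an N9-C2 bond order of 1.80. Among the charges, C4 carries -0.25 e on C4 at the reactant end of the path and then -0.01 e on C4 at the transition state. O3 carries -0.33 e on O3 at the reactant end of the path and then -0.26 e on O3 at the transition state. C2 carries 0.34 e on C2 at the reactant end of the path and then 0.31 e on C2 at the transition state.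

The course of the path is the last question. Along the path the bonds change in one stage. C4-O3 stands at 61% of its change in bond order at the transition state, and O3-C2 stands at 36% of its change in bond order. On average the two forming and breaking bonds stand at 48% of their change in bond order, alongside a synchronicity of 0.74 at the transition state. The blind forecast that the transition state would be central holds: this is a central transition state.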